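In `CCC(=O)[C@@H:6]([O:5][CH:8]=[CH2:7])[CH:1]=[CH2:4]` the stereocentre C6 carries three groups besides its hydrogen: the propanoyl group, the vinyl group made of C1 and C4, and the oxygen O5 of a vinyl ether whose carbons are C8 and C7. The two methylene ends, C4 and C7, are the outer atoms of the chain C4, C1, C6, O5, C8, C7.

Which bonds must change to reach `CCC(=O)/[CH:6]=[CH:1]\[CH2:4][CH2:7][CH:8]=[O:5]`? C7-C4 forms and O5-C6 breaks. C8-O5 rises to a double bond, which gives the aldehyde, and C6-C1 rises to a double bond next to the ketone. C7-C8 drops to a single bond, and C1-C4 drops to a single bond as well.

What shape does the saddle point take? The reacting atoms form a ring of six atoms, in the boat form, and the ketone's carbonyl group is s-cis to the forming C6-C1 double bond.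

How high is the barrier, and how far does the answer depend on the way it is quoted? A convention comes first: what follows is electronic energy at ωB97M-V/def2-TZVP on geometries from B3LYP-D3(BJ)/def2-SVP in the gas phase wherever nothing else is named, with each barrier counted from the reactant at its lowest located minimum.

Under that convention the calculation finds a barrier in electronic energy above the reactant at its lowest located minimum at ωB97M-V/def2-TZVP//B3LYP-D3(BJ)/def2-SVP in the gas phase that comes to 36.8 kcal/mol.

What do the other levels make of the same geometries? Set side by side, with the saddle point and the minima on both sides kept as optimised at B3LYP-D3(BJ)/def2-SVP, the barrier in electronic energy above the reactant at its lowest located minimum in the gas phase comes to 28.1 kcal/mol at B3LYP-D3(BJ)/def2-SVP, 37.6 kcal/mol at M06-2X/6-311+G(d,p), 38.5 kcal/mol at M06-2X/def2-TZVP, 36.6 kcal/mol at ωB97X-D/def2-SVP and 36.8 kcal/mol at ωB97M-V/def2-TZVP.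

How does each stand against the level of the geometry itself? For the first alternative, in electronic energy in the gas phase, the change from B3LYP-D3(BJ)/def2-SVP to M06-2X/6-311+G(d,p)//B3LYP-D3(BJ)/def2-SVP raises the barrier, counted from the reactant at its lowest located minimum, by 9.6 kcal/mol. With the other basis set for that functional, in electronic energy in the gas phase, the change from B3LYP-D3(BJ)/def2-SVP to M06-2X/def2-TZVP//B3LYP-D3(BJ)/def2-SVP raises the barrier, counted from the reactant at its lowest located minimum, by 10.5 kcal/mol. For the third, in electronic energy in the gas phase, the change from B3LYP-D3(BJ)/def2-SVP to ωB97X-D/def2-SVP//B3LYP-D3(BJ)/def2-SVP raises the barrier, counted from the reactant at its lowest located minimum, by 8.5 kcal/mol.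

What does a surrounding medium do to the number? In the first model of toluene, going from the gas phase to a conductor-like polarizable continuum model of toluene at B3LYP-D3(BJ)/def2-SVP, in electronic energy, moves the barrier, counted from the reactant at its lowest located minimum, by 0.3 kcal/mol, which counts as about the same. In the second model of toluene, going from the gas phase to the SMD (solvation model based on density) continuum model of toluene at B3LYP-D3(BJ)/def2-SVP, in electronic energy, moves the barrier, counted from the reactant at its lowest located minimum, by 0.4 kcal/mol, which counts as about the same. For acetonitrile, going from the gas phase to a conductor-like polarizable continuum model of acetonitrile at B3LYP-D3(BJ)/def2-SVP, in electronic energy, moves the barrier, counted from the reactant at its lowest located minimum, by 0.7 kcal/mol, which counts as about the same. Finally, going from the gas phase to the SMD (solvation model based on density) continuum model of acetonitrile at B3LYP-D3(BJ)/def2-SVP, in electronic energy, moves the barrier, counted from the reactant at its lowest located minimum, by 0.6 kcal/mol, which counts as about the same.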